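Which bonds have to be made and broken in `C[N+:4](=[CH2:5])[N-:6]C(=O)C(F)(F)F.Br[C:2]#[CH:1]>>C[N:4]1[CH2:5][C:2](Br)=[CH:1][N:6]1C(=O)C(F)(F)F`?

No bond has to be broken outright; two have to be made, C5-C2 and N6-C1. The step drawn here, read from left to right, is a 1,3-dipolar cycloaddition of an azomethine imine to an alkyne.

The azomethine imine, `[CH2:5]=[N+:4](C)[N-:6]C(=O)C(F)(F)F`, has a formal positive charge on N4, which carries a methyl group, is double bonded to the methylene carbon C5 and is single bonded to N6. N6 has a formal negative charge and carries the trifluoroacetyl group. The alkyne, `[CH:1]#[C:2]Br`, is bromoacetylene: C2 carries the bromine, C1 carries the hydrogen, and a triple bond joins them. The product, `C[N:4]1[CH2:5][C:2](Br)=[CH:1][N:6]1C(=O)C(F)(F)F`, is a five-membered ring with two neighbouring nitrogens. In this ring, the new bond C5-C2 joins the methylene carbon to the carbon that bears bromine, and the new bond N6-C1 joins the nitrogen that bears the trifluoroacetyl group to the carbon that bears hydrogen. C5-N4 drops to a single bond. The triple bond C2-C1 is drawn as a double bond on the product side. Both formal charges are gone there.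

The geometries come from B3LYP-D3(BJ)/def2-SVP and stay the same at both levels; reaction energies are differences between the separate, relaxed molecules of the two sides; electronic energies in the gas phase are used throughout. At B3LYP/def2-SVP this step's reaction energy is -58.9 kcal/mol; at B3LYP-D3(BJ)/def2-SVP it is -66.2 kcal/mol: a shift of -7.3 kcal/mol. In this class, with 137 steps counted, shifts run from -9.4 kcal/mol to -6.8 kcal/mol in eight cases of ten, with a median of -7.9 kcal/mol; among those counted, this step lies inside that span. As to a further step of the class, take 7.9 kcal/mol off the value at B3LYP/def2-SVP, and the result estimates that step's reaction energy at B3LYP-D3(BJ)/def2-SVP; 1.5 kcal/mol is the margin (how far that span reaches from its median); the margin is on the shift between the two levels alone, not on how accurate either level is. Worked on this step, -58.9 kcal/mol less 7.9 kcal/mol makes -66.8 kcal/mol, against -66.2 kcal/mol at B3LYP-D3(BJ)/def2-SVP; the two values lie 0.6 kcal/mol apart, inside the margin.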